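Student: In `N[CH:8](N)[NH:6][CH:3]=O>>N[C:8](N)=[NH:6].O=[CH2:3]`, how does one molecule fall apart into two, and what does each atom do on the way?

Tutor: Let us begin with what the drawing of `N[CH:8](N)[NH:6][CH:3]=O` tells us. C8 is a carbon that carries two amino groups, the hydrogen H8 and the nitrogen N6. N6 bears a hydrogen of its own and is bonded to C3, the carbon of a formyl group, which holds a doubly bonded oxygen and one hydrogen. The products are `N[C:8](N)=[NH:6]` and `O=[CH2:3]`. Comparing the two sides, H8 ends up on the formyl carbon, so C3-H8 forms, while C8-H8 breaks and N6-C3 breaks. C8-N6 rises to a double bond. The four atoms C8, H8, C3 and N6 are the ones that react, and at the transition state they form a ring of four atoms.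

That leaves several things open. Where on the path does the transition state lie? How high is it? Does the hydrogen leave C8 as it arrives at C3, or are these separate events? And when does the link between N6 and C3 give way?

Two conventions are needed for the answers: by bond order is meant the Wiberg bond order in the IAO basis, and energies are given in electronic energy at B3LYP-D3(BJ)/def2-SVP in the gas phase, unless something else is named, and a barrier is counted from the minimum at the reactant end of the path.

Now walk along the path and stop at the top. The thing to look at there is H8 between its two carbons, and beside it the bond from N6 to the formyl carbon. The calculation finds that at 48% of the stretch of the path in which the bonds change the electronic energy at B3LYP-D3(BJ)/def2-SVP in the gas phase is 55.4 kcal/mol above the minimum at the reactant end of the path, with C3-H8 at 1.41 Å (bond order 0.47), C8-H8 at 1.59 Å (0.33), N6-C3 at 1.51 Å (0.87). As for the location of the saddle point, the transition state comes at 48% of the stretch of the path in which the bonds change. The height of this point is the climb itself: the path has a barrier in electronic energy above the minimum at the reactant end of the path at B3LYP-D3(BJ)/def2-SVP in the gas phase that comes to 55.4 kcal/mol. A second treatment of the same geometries yields a barrier in electronic energy above the minimum at the reactant end of the path at ωB97M-V/def2-TZVP//B3LYP-D3(BJ)/def2-SVP in the gas phase that comes to 58.6 kcal/mol.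

Next, move on to the product end of the stretch. What to look at now is whether H8 has settled on C3, and what separation has opened between N6 and the formyl carbon. In the computed path, at 99% of the stretch of the path in which the bonds change the electronic energy at B3LYP-D3(BJ)/def2-SVP in the gas phase is 22.7 kcal/mol above the minimum at the reactant end of the path, with C3-H8 at 1.12 Å (bond order 0.91), C8-H8 at 2.54 Å (0.00), N6-C3 at 2.14 Å (0.24).

That brings us to your question of sequence. For the link between nitrogen and the formyl carbon, along the path C8-H8 changes before N6-C3. For the two bonds to the travelling hydrogen, along the path C8-H8 and C3-H8 change together.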